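Groups first, from the drawing: `CN(C)/[CH:1]=[CH:6]/[CH:8]=[CH2:3].N#C[C:7](C#N)=[CH2:4]>>CN(C)[C@H:1]1[CH:6]=[CH:8][CH2:3][C:7](C#N)(C#N)[CH2:4]1`. C1 carries the dimethylamino group and sits next to C6. C3, at the far end of the diene chain, is a bare methylene end next to C8. On the alkene, C7 carries two cyano groups, and its partner C4 is a bare methylene end.

As drawn, from left to right, this step is a Diels-Alder reaction.

Two bonds form, C3-C7 and C1-C4. The product ring has six members: C1, C6, C8, C3, C7 and C4. C6-C1 drops to a single bond. C3-C8 drops to a single bond. C7-C4 drops to a single bond. C8-C6 rises to a double bond.

From the structures alone, the forecaster reasoned that the amino group would make the diene strongly electron rich and that the two cyano groups would make C4 strongly electron poor. It expected a transition state with zwitterionic character, stabilised by the amino and cyano groups. That pairing should put the barrier below that of an unactivated cycloaddition of a diene and an alkene. For the reaction energy the forecaster reasoned that two carbon-carbon pi bonds would become two sigma bonds. It expected lost conjugation of the amino group with the diene and of the cyano groups with the alkene to pay back part of that. It also judged the quaternary carbon with both cyano groups to be stable.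

How high is the climb? Energies are given in electronic energy at ωB97M-V/def2-TZVP//B3LYP-D3(BJ)/def2-SVP in the gas phase and a barrier is counted from the separated molecules, unless something else is named. The calculation finds a 15.0 kcal/mol barrier in electronic energy above the separated molecules at ωB97M-V/def2-TZVP//B3LYP-D3(BJ)/def2-SVP in the gas phase. The blind forecast of 9.0 kcal/mol for the barrier in electronic energy above the separated molecules at ωB97M-V/def2-TZVP//B3LYP-D3(BJ)/def2-SVP in the gas phase came out 6.0 kcal/mol too low.

Counting from the complex gives a 19.2 kcal/mol barrier in electronic energy above the complex of the two partners at ωB97M-V/def2-TZVP//B3LYP-D3(BJ)/def2-SVP in the gas phase. The two zeros can also be compared on the level used for the geometries. Counted from the complex of the two partners the barrier in electronic energy at B3LYP-D3(BJ)/def2-SVP in the gas phase is 6.8 kcal/mol higher than counted from the separated molecules. The depth of the complex is no sharp number here: in a double-zeta basis close partners borrow each other's basis functions, and that lowers both the complex and the transition state by a few kcal/mol against the separated molecules.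

Now keep the structures fixed and change the method. One set of structures, the saddle point and the minima on both sides as optimised at B3LYP-D3(BJ)/def2-SVP, gives a barrier in electronic energy above the separated molecules in the gas phase of 9.8 kcal/mol at B3LYP-D3(BJ)/def2-SVP, 10.9 kcal/mol at M06-2X/6-31G(d), 9.3 kcal/mol at PBE0-D3(BJ)/def2-TZVP, 15.9 kcal/mol at ωB97X-D/def2-TZVP and 15.0 kcal/mol at ωB97M-V/def2-TZVP. Two shifts go in my notes. From B3LYP-D3(BJ)/def2-SVP to PBE0-D3(BJ)/def2-TZVP//B3LYP-D3(BJ)/def2-SVP the barrier, counted from the separated molecules, moves by 0.5 kcal/mol: the two values count as about the same; both barriers are in electronic energy in the gas phase. From B3LYP-D3(BJ)/def2-SVP to ωB97X-D/def2-TZVP//B3LYP-D3(BJ)/def2-SVP the barrier, counted from the separated molecules, rises by 6.1 kcal/mol; both barriers are in electronic energy in the gas phase.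

Solvent goes last. Going from the gas phase to a conductor-like polarizable continuum model of acetonitrile at B3LYP-D3(BJ)/def2-SVP, in electronic energy, moves the barrier, counted from the separated molecules, by 0.6 kcal/mol: the two values count as about the same, and going from the gas phase to the SMD (solvation model based on density) continuum model of acetonitrile at B3LYP-D3(BJ)/def2-SVP, in electronic energy, moves the barrier, counted from the separated molecules, by 0.2 kcal/mol: the two values count as about the same. Next, going from the gas phase to a conductor-like polarizable continuum model of toluene at B3LYP-D3(BJ)/def2-SVP, in electronic energy, moves the barrier, counted from the separated molecules, by 0.4 kcal/mol: the two values count as about the same, and going from the gas phase to the SMD (solvation model based on density) continuum model of toluene at B3LYP-D3(BJ)/def2-SVP, in electronic energy, moves the barrier, counted from the separated molecules, by 0.3 kcal/mol: the two values count as about the same.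

Now for where the step leads. The step has a reaction energy of -39.8 kcal/mol in electronic energy between the separate, relaxed molecules of the two sides at ωB97M-V/def2-TZVP//B3LYP-D3(BJ)/def2-SVP in the gas phase. The blind forecast of -36.0 kcal/mol for the reaction energy in electronic energy between the separate, relaxed molecules of the two sides at ωB97M-V/def2-TZVP//B3LYP-D3(BJ)/def2-SVP in the gas phase came out 3.8 kcal/mol too high. The path has a reaction energy of -33.1 kcal/mol in electronic energy between the minima at the two ends of the path at ωB97M-V/def2-TZVP//B3LYP-D3(BJ)/def2-SVP in the gas phase. The optimisation itself has a reaction energy of -25.2 kcal/mol in electronic energy between the minima at the two ends of the path at B3LYP-D3(BJ)/def2-SVP in the gas phase.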